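What exactly is "the barrier" of this step, when one and the same saddle point can be quoted as several different numbers?

Let us start with the bonds, and read them off the drawing: `COC(=O)c1ccc([C:9]#[N+:4][CH-:8][C:6](OC)=[CH2:5])cc1>>COC(=O)c1ccc([C:9]2=[N:4][CH:8]=[C:6](OC)[CH2:5]2)cc1`. C9-C5 is the one bond that has to be made; it forms between the carbon that carries the aryl ring and the methylene end, C5. Nothing is drawn as breaking outright. C9-N4 is triple on the left and double on the right. C6-C5 drops to a single bond, and C8-C6 rises to a double bond. The formal charges on N4 and C8 are gone on the right.

The step drawn here, read from left to right, is a 1,5-electrocyclisation of a C-vinyl nitrile ylide.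

Three things are open, then. How high is the climb from the reactant to the saddle point? From which point is that climb counted? And what becomes of the figure when the same geometries are taken to other levels of theory?

We need a convention before any energy: unless the sentence names something else, read every energy as electronic energy at ωB97M-V/def2-TZVP on geometries from B3LYP-D3(BJ)/def2-SVP in the gas phase and every barrier as measured from the reactant at its lowest located minimum. Read that way, the step has an 11.5 kcal/mol barrier above the reactant at its lowest located minimum, in electronic energy at ωB97M-V/def2-TZVP//B3LYP-D3(BJ)/def2-SVP in the gas phase.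

The count can also start elsewhere. The path has a starting point of its own, the minimum at its reactant end. From that point, the calculation gives a 10.9 kcal/mol barrier above the minimum at the reactant end of the path, in electronic energy at ωB97M-V/def2-TZVP//B3LYP-D3(BJ)/def2-SVP in the gas phase.

Now hold the geometries and change the level. The barrier in electronic energy above the reactant at its lowest located minimum in the gas phase, always with the saddle point and the minima on both sides as optimised at B3LYP-D3(BJ)/def2-SVP, comes to 13.8 kcal/mol at B3LYP-D3(BJ)/def2-SVP, 11.9 kcal/mol at B3LYP-D3(BJ)/6-31G(d), 12.9 kcal/mol at B3LYP-D3(BJ)/def2-TZVP, 12.9 kcal/mol at ωB97X-D/def2-TZVP and 11.5 kcal/mol at ωB97M-V/def2-TZVP.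

Each of these can be set against the level on which the geometries were optimised, one comparison at a time. The first stays with the same functional: from B3LYP-D3(BJ)/def2-SVP to B3LYP-D3(BJ)/6-31G(d)//B3LYP-D3(BJ)/def2-SVP the barrier, counted from the reactant at its lowest located minimum, falls by 1.9 kcal/mol; both barriers are in electronic energy in the gas phase. The second stays with that functional too: from B3LYP-D3(BJ)/def2-SVP to B3LYP-D3(BJ)/def2-TZVP//B3LYP-D3(BJ)/def2-SVP the barrier, counted from the reactant at its lowest located minimum, moves by 0.9 kcal/mol: the two values count as about the same; both barriers are in electronic energy in the gas phase. The third changes the functional as well: from B3LYP-D3(BJ)/def2-SVP to ωB97X-D/def2-TZVP//B3LYP-D3(BJ)/def2-SVP the barrier, counted from the reactant at its lowest located minimum, moves by 0.9 kcal/mol: the two values count as about the same; both barriers are in electronic energy in the gas phase.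

Where does the step lead? It ends in the five-membered ring of `COC(=O)c1ccc(C2=NC=C(OC)C2)cc1`. The step has a reaction energy of -40.4 kcal/mol between the minima at the two ends of the path, in electronic energy at B3LYP-D3(BJ)/def2-SVP in the gas phase. It also has a reaction energy of -46.4 kcal/mol between the minima at the two ends of the path, in electronic energy at ωB97M-V/def2-TZVP//B3LYP-D3(BJ)/def2-SVP in the gas phase.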